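`Fc1cccc([C@H:4]([F:3])[CH2:2][SiH3:9])c1>>Fc1cccc([CH:4]=[CH2:2])c1.[F:3][SiH3:9]`

`c1cc([C@@H:4]([F:3])[CH2:2][SiH3:9])ccn1>>[F:3][SiH3:9].c1cc([CH:4]=[CH2:2])ccn1`

Read from left to right, both reactions drawn here are of one class: each is a four-centre beta-elimination of a 2-substituted ethylsilane.

The single change between the two structures is the aromatic group on C4: a 3-fluorophenyl ring in the 3-fluorophenyl member, a 4-pyridyl ring in the 4-pyridyl member. In the 3-fluorophenyl member the ring fluorine stands meta to the ring carbon attached to C4; in the 4-pyridyl member the ring nitrogen stands para to that carbon. The rest of each reactant is one two-carbon chain: C4 is a stereocentre carrying hydrogen, the fluorine F3 and the ring, and it is joined to the methylene carbon C2, which carries the silyl group with its silicon Si9. The bond changes are the same in both reactions. The Si9-F3 bond forms, Si9-C2 breaks and C4-F3 breaks. C2-C4 rises to a double bond. The aromatic group is bonded directly to C4, an atom that loses a bond, and no bond of either ring changes as drawn. Each reaction gives two products: fluorosilane, with F3 on Si9, and an alkene whose vinyl group, made up of C2 and C4, stays on the ring: a fluorinated styrene from the 3-fluorophenyl member, vinylpyridine from the 4-pyridyl member.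

Both levels are asked on one set of geometries, optimised at B3LYP-D3(BJ)/def2-SVP; electronic energy and the gas phase hold for every barrier here; at 1.0 kcal/mol or less a gap counts as too close to call; either member's barrier starts from the reactant at its lowest located minimum. The barriers at B3LYP-D3(BJ)/def2-SVP are 32.0 kcal/mol for the 3-fluorophenyl member and 33.5 kcal/mol for the 4-pyridyl member: the 3-fluorophenyl member has the lower one, by 1.5 kcal/mol. At ωB97M-V/def2-TZVP the calculation gives 30.7 kcal/mol for the 3-fluorophenyl member and 31.5 kcal/mol for the 4-pyridyl member: 0.8 kcal/mol apart, and so too close to call. The change from B3LYP-D3(BJ)/def2-SVP to ωB97M-V/def2-TZVP moves the 3-fluorophenyl member's barrier by -1.3 kcal/mol and the 4-pyridyl member's by -2.0 kcal/mol: the gap (the 4-pyridyl member's barrier less the 3-fluorophenyl member's) goes from +1.5 kcal/mol to +0.8 kcal/mol and so moves by 0.7 kcal/mol. With 174 pairs of 131 reactions of this class counted, a barrier's move has a median size of 1.8 kcal/mol, a gap's move one of 0.9 kcal/mol, and eight of ten gaps move by no more than 2.3 kcal/mol; the order that is called at B3LYP-D3(BJ)/def2-SVP, in 141 pairs, stands at ωB97M-V/def2-TZVP in 119, is turned round in 1 and is too close to call in 21; the count holds this pair too. For a further pair of this class, the estimate of the gap at ωB97M-V/def2-TZVP is the gap at B3LYP-D3(BJ)/def2-SVP, to within 2.3 kcal/mol in eight cases of ten; against a gap's 0.9 kcal/mol, a barrier's own median move is 1.8 kcal/mol: twice as much or more; how true either level is lies outside these numbers. For this pair the gap's move is 0.7 kcal/mol: within the 2.3 kcal/mol of eight in ten; the pair's order, called at B3LYP-D3(BJ)/def2-SVP, comes too close to call at ωB97M-V/def2-TZVP.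

How often such an estimate holds was counted on some computed cases of the class; for further cases it may hold less often.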